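`COc1ccc([C:2](=O)[O:8]/[CH:4]=[CH:9]\[C:5](C)=[O:6])cc1>>COc1ccc([C:2](=O)[O:6]/[C:5](C)=[CH:9]\[CH:4]=[O:8])cc1`

`C[C:5](=[O:6])/[CH:9]=[CH:4]\[O:8][CH:2]=O>>C/[C:5]([O:6][CH:2]=O)=[CH:9]/[CH:4]=[O:8]`

Read from left to right, both reactions drawn here are of one class: each is a 1,5-shift of an acyl group between the two oxygens of an enol ester of a 1,3-dicarbonyl compound.

Both reactions share one labelled frame. C2 is the carbonyl carbon of an acyl group, attached through O8 to the enol carbon C4. C4 is double-bonded to C9, and C9 is joined to C5, a ketone carbon that carries a methyl group and the carbonyl oxygen O6. Each reactant is an enol ester with a ketone at the far end of its carbon chain.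

In both reactions the O6-C2 bond forms and the O8-C2 bond breaks. The acyl group thereby changes oxygens. Along the chain, C4-O8 rises to a double bond, C9-C4 drops to a single bond, C5-C9 rises to a double bond, and O6-C5 drops to a single bond.

The one group that differs stands directly on C2, the atom at which the bond to O6 forms and the bond to O8 breaks. In the 4-methoxyphenyl member, C2 carries a benzene ring with a methoxy group opposite the point of attachment. In the hydrogen member, C2 carries a hydrogen atom, and the acyl group is a formyl group.

Each product is again an enol ester, with the acyl group on O6 and the methyl-bearing C5 as its enol carbon. C4 is now an aldehyde carbon with O8 as its carbonyl oxygen.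

The energies in both media rest on the geometries optimised in the gas phase; for either member a barrier is the height above the reactant at its lowest located minimum; every barrier below is an electronic energy at B3LYP-D3(BJ)/def2-SVP; gaps of 1.0 kcal/mol or less are left uncalled.

In the gas phase the barrier is 20.4 kcal/mol for the 4-methoxyphenyl member and 14.5 kcal/mol for the hydrogen member; the hydrogen member's is the lower by 5.9 kcal/mol.

In a conductor-like polarizable continuum model of toluene one finds a barrier of 20.4 kcal/mol for the 4-methoxyphenyl member and of 14.7 kcal/mol for the hydrogen member; the gap is 5.7 kcal/mol, and the lower barrier is the hydrogen member's.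

The 4-methoxyphenyl member's barrier moves by 0.0 kcal/mol from the gas phase to the conductor-like model of toluene, the hydrogen member's by +0.2 kcal/mol; the hydrogen member's barrier less the 4-methoxyphenyl member's makes a gap of -5.9 kcal/mol before the change and of -5.7 kcal/mol after, a move of 0.2 kcal/mol.

For the 311 pairs counted in this class, which 235 reactions make up, the same change of medium moves a barrier by 0.3 kcal/mol in the median and a pair's gap by 0.2 kcal/mol, sizes without sign; eight of ten gaps move by 0.5 kcal/mol or less; of the 175 pairs whose gap is called in the gas phase, the order in the conductor-like model of toluene is the same in 158, the reverse in none and too close to call in 17; the count takes in this pair too.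

Turning to a further pair of the class, take the gap in the gas phase as the estimate of the gap in the conductor-like model of toluene, usually to within 0.5 kcal/mol; against a gap's 0.2 kcal/mol, a barrier's own median move is 0.3 kcal/mol: more, but not twice as much; these numbers are on the change of medium alone, not on how true the continuum model is.

Here the gap moves by 0.2 kcal/mol, which is within the allowance of 0.5 kcal/mol; the pair's order holds: the hydrogen member has the lower barrier in the gas phase and in the conductor-like model of toluene.

How often such an estimate holds was counted on some computed cases of the class; for further cases it may hold less often.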